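I start with the ring of atoms in which the bonds change, and for that I need the reaction as drawn: `Br[C:7]([CH:8]=[CH2:2])=[CH2:4].CC(C)OC[CH:6]=[O:3]>>CC(C)OC[C@H:6]1[CH2:2][CH:8]=[C:7](Br)[CH2:4][O:3]1`. At the saddle point the reacting atoms form a ring of six atoms, C2, C8, C7, C4, O3 and C6, and the shape is endo.

I read the labels. C2 and C4 are the two methylene ends of `[CH2:2]=[CH:8][C:7](=[CH2:4])Br`. C7 carries the bromine, and C8 sits between C7 and C2. In `CC(C)OC[CH:6]=[O:3]`, C6 is the carbon of the carbon-oxygen double bond and O3 is its oxygen.

As drawn, from left to right, this step is a hetero-Diels-Alder reaction of a diene with a heterodienophile.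

Now the changes, bond by bond. Two bonds form: C2-C6 and C4-O3. C6-O3 drops to a single bond. C2-C8 drops to a single bond. C7-C4 drops to a single bond. C8-C7 rises to a double bond.

I take the saddle point and the minima on both sides as optimised at B3LYP-D3(BJ)/def2-SVP. That is the geometry's own level. Every other level is a single point on those geometries.

What is open? How high is the barrier at the geometry's own level? Which way does each other level shift it, and by how much?

Energies are given in electronic energy at B3LYP-D3(BJ)/def2-SVP in the gas phase and a barrier is counted from the separated molecules, unless something else is named.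

I measure each shift from the geometry's own level. My list begins with a new functional on the same basis set. In electronic energy in the gas phase, the change from B3LYP-D3(BJ)/def2-SVP to PBE0-D3(BJ)/def2-SVP//B3LYP-D3(BJ)/def2-SVP lowers the barrier, counted from the separated molecules, by 2.0 kcal/mol.

Next I try another functional on that basis set. In electronic energy in the gas phase, the change from B3LYP-D3(BJ)/def2-SVP to ωB97X-D/def2-SVP//B3LYP-D3(BJ)/def2-SVP raises the barrier, counted from the separated molecules, by 3.3 kcal/mol.

Now I keep that functional and change the basis set. In electronic energy in the gas phase, the change from B3LYP-D3(BJ)/def2-SVP to ωB97X-D/def2-TZVP//B3LYP-D3(BJ)/def2-SVP raises the barrier, counted from the separated molecules, by 7.1 kcal/mol.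

Last, I keep this basis set and change the functional once more. In electronic energy in the gas phase, the change from B3LYP-D3(BJ)/def2-SVP to ωB97M-V/def2-TZVP//B3LYP-D3(BJ)/def2-SVP raises the barrier, counted from the separated molecules, by 6.0 kcal/mol.

I have the shifts, so I turn to the barriers themselves, in the same order. The calculation starts from a 17.0 kcal/mol barrier in electronic energy above the separated molecules at B3LYP-D3(BJ)/def2-SVP in the gas phase. Next on my list stands a 15.0 kcal/mol barrier in electronic energy above the separated molecules at PBE0-D3(BJ)/def2-SVP//B3LYP-D3(BJ)/def2-SVP in the gas phase. Then comes a 20.3 kcal/mol barrier in electronic energy above the separated molecules at ωB97X-D/def2-SVP//B3LYP-D3(BJ)/def2-SVP in the gas phase. I write down a 24.1 kcal/mol barrier in electronic energy above the separated molecules at ωB97X-D/def2-TZVP//B3LYP-D3(BJ)/def2-SVP in the gas phase. My list of barriers closes with a 23.0 kcal/mol barrier in electronic energy above the separated molecules at ωB97M-V/def2-TZVP//B3LYP-D3(BJ)/def2-SVP in the gas phase.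

Now the two ends of the step, product against reactants, in that order again. I begin with a -31.5 kcal/mol reaction energy in electronic energy between the separate, relaxed molecules of the two sides at B3LYP-D3(BJ)/def2-SVP in the gas phase. Next I note a -39.8 kcal/mol reaction energy in electronic energy between the separate, relaxed molecules of the two sides at PBE0-D3(BJ)/def2-SVP//B3LYP-D3(BJ)/def2-SVP in the gas phase. Then I have a -36.9 kcal/mol reaction energy in electronic energy between the separate, relaxed molecules of the two sides at ωB97X-D/def2-SVP//B3LYP-D3(BJ)/def2-SVP in the gas phase. After that stands a -29.2 kcal/mol reaction energy in electronic energy between the separate, relaxed molecules of the two sides at ωB97X-D/def2-TZVP//B3LYP-D3(BJ)/def2-SVP in the gas phase. I finish with a -30.1 kcal/mol reaction energy in electronic energy between the separate, relaxed molecules of the two sides at ωB97M-V/def2-TZVP//B3LYP-D3(BJ)/def2-SVP in the gas phase.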